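The bonds to be made and broken carry their atom labels in the reaction as drawn: `Fc1ccc([C:6]#[N+:7][CH2-:1])cc1.CN(C)C(=O)[C:3]#[CH:9]>>CN(C)C(=O)[C:3]1=[CH:9][CH2:1][N:7]=[C:6]1c1ccc(F)cc1`. As drawn, from left to right, this step is a 1,3-dipolar cycloaddition of a nitrile ylide to an alkyne.

Two bonds form, and the drawing marks none as broken. C6-C3 joins the ylide carbon that bears the aryl ring to the alkyne carbon that bears the amide, and C1-C9 joins the methylene end of the ylide to the alkyne carbon that bears hydrogen. One partner on the left is the nitrile ylide `[CH2-:1][N+:7]#[C:6]c1ccc(F)cc1`: a para-fluorophenyl ring on C6, a triple bond from C6 to N7, and the methylene carbon C1 on N7. N7 carries a formal plus charge and C1 a formal minus charge. The other partner is the terminal alkyne `[CH:9]#[C:3]C(=O)N(C)C`, where C9 has one hydrogen and C3 carries the carbonyl carbon of the dimethylamide group. On the right stands one neutral molecule, `CN(C)C(=O)[C:3]1=[CH:9][CH2:1][N:7]=[C:6]1c1ccc(F)cc1`, built around a five-membered ring of four carbons and one nitrogen, in the sequence C3, C9, C1, N7, C6. C3-C9 drops to a double bond in this ring. C6 and N7 are joined by a double bond, which puts the two double bonds of the ring on either side of the new link between C3 and C6. C1 is the ring's methylene carbon, with two hydrogens, and it stands between N7 and C9. The aryl ring and the amide group sit on neighbouring ring carbons.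

Reaction energies are differences between the separate, relaxed molecules of the two sides; all energies are electronic energies in the gas phase; both levels are run on one set of geometries, from B3LYP-D3(BJ)/def2-SVP. From M06-2X/def2-TZVP to ωB97M-V/def2-TZVP this step's reaction energy goes from -93.5 kcal/mol to -98.5 kcal/mol: a shift of -5.0 kcal/mol. Among the 296 steps counted for this class, the shift has a median of -4.8 kcal/mol, eight of ten from -5.7 kcal/mol to -4.2 kcal/mol; this step, one of those counted, lies inside that span. Given a further step of the class, take 4.8 kcal/mol off its reaction energy at M06-2X/def2-TZVP to estimate the one at ωB97M-V/def2-TZVP, allowing 0.9 kcal/mol, that span's farthest reach from its median; it is the shift's spread that the margin measures: how near either level comes to the true value is another matter. This step by the rule: -93.5 kcal/mol less 4.8 kcal/mol comes to -98.3 kcal/mol; the calculation at ωB97M-V/def2-TZVP has -98.5 kcal/mol; 0.2 kcal/mol apart, inside the margin.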